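`N#Cc1cccc([C@H:6]2[CH:7]=[CH:1][S:4]2)c1>>N#Cc1cccc(/[CH:6]=[CH:7]/[CH:1]=[S:4])c1`

`Fc1ccc([C@H:6]2[CH:7]=[CH:1][S:4]2)cc1>>Fc1ccc(/[CH:6]=[CH:7]/[CH:1]=[S:4])cc1`

Each of the two reactions drawn here, read from left to right, is a four-electron ring opening of a 2H-thiete.

The single change between the two structures is the aryl group on C6: a phenyl ring with a cyano group in the 3-cyanophenyl member, and a phenyl ring with a fluorine atom in the 4-fluorophenyl member. Each reactant is a four-membered ring of one sulfur and three carbons, holding one carbon-carbon double bond. Around that ring, S4 is bonded to C1 and C6, C1 and C7 share the double bond, and C6 carries one hydrogen and the aryl group. In both reactions S4-C6 breaks and the ring opens. C1-C7 drops to a single bond, while C7-C6 and S4-C1 each rise to a double bond. The aryl group stands directly on C6, one end of the breaking bond. The cyano group of the 3-cyanophenyl member lies meta to the phenyl carbon attached to C6, and the fluorine atom of the 4-fluorophenyl member lies para to it; both stand further off from the reacting atoms. Each product is an open-chain thioaldehyde, drawn trans across C7-C6, with the aryl group on C6 and S4 at the chain end on C1.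

The zero of both barriers is the reactant at its lowest located minimum; both levels use one set of geometries, optimised at B3LYP-D3(BJ)/def2-SVP; gaps of 1.0 kcal/mol or less are left uncalled; electronic energy and the gas phase apply to every barrier here.

The barriers at B3LYP/def2-SVP are 15.3 kcal/mol for the 3-cyanophenyl member and 13.4 kcal/mol for the 4-fluorophenyl member, a gap of 1.9 kcal/mol with the 4-fluorophenyl member as the lower.

The 3-cyanophenyl member's barrier stands at 16.0 kcal/mol and the 4-fluorophenyl member's at 14.0 kcal/mol at B3LYP-D3(BJ)/def2-SVP; the 4-fluorophenyl member's is the lower by 2.0 kcal/mol.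

The barriers move by +0.7 kcal/mol for the 3-cyanophenyl member and by +0.6 kcal/mol for the 4-fluorophenyl member between B3LYP/def2-SVP and B3LYP-D3(BJ)/def2-SVP; taken as the 4-fluorophenyl member's barrier less the 3-cyanophenyl member's, the gap is -1.9 kcal/mol at B3LYP/def2-SVP and -2.0 kcal/mol at B3LYP-D3(BJ)/def2-SVP, a move of 0.1 kcal/mol.

Taking the counted pairs of the class together, 114 pairs of 91 reactions, a gap moves by 0.1 kcal/mol in the median where a barrier moves by 0.4 kcal/mol (sizes alone), and by 0.4 kcal/mol or less in eight pairs of ten; of the 71 pairs whose gap is called at B3LYP/def2-SVP, the order at B3LYP-D3(BJ)/def2-SVP is the same in 70, the reverse in none and too close to call in 1; this pair is among those counted.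

When a further pair of the class is taken up, the gap at B3LYP/def2-SVP carries over to B3LYP-D3(BJ)/def2-SVP as it is, within 0.4 kcal/mol in eight cases of ten; a single barrier is another matter: its median move, 0.4 kcal/mol, is at least twice the gap's, 0.1 kcal/mol; none of these numbers says how accurate either level is.

This pair's gap moves by 0.1 kcal/mol, within the allowance of 0.4 kcal/mol; and the order stands: the lower barrier is the 4-fluorophenyl member's at B3LYP/def2-SVP and at B3LYP-D3(BJ)/def2-SVP.

How often such an estimate holds was counted on some computed cases of the class; for further cases it may hold less often.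

The barriers are better taken from ωB97M-V/def2-TZVP, which on the same geometries gives 23.5 kcal/mol for the 3-cyanophenyl member and 21.6 kcal/mol for the 4-fluorophenyl member.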